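Five atoms make up the ring in which the bonds change at the saddle point, and they can be read off the reaction `C[N-:6][N+:1]#[C:8]C(F)(F)F.C1[CH:4]=[CH:3]1>>C[N:6]1[N:1]=[C:8](C(F)(F)F)[C@H:4]2C[C@@H:3]12`. Three of them, N6, N1 and C8, form an open chain in one reactant; the other two, C3 and C4, are the doubly bonded carbons of the other reactant.

Take the chain as drawn. N6 stands at one end, with a methyl group and a formal negative charge. N1 stands in the middle, with a formal positive charge and no substituent. C8 stands at the other end, with the trifluoromethyl group, and a triple bond joins it to N1. The other reactant, `[CH:3]1=[CH:4]C1`, is a three-membered ring of C3, C4 and one methylene carbon that has no label. C3 and C4 each bear one hydrogen.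

Now read across to the product. The two ends of the chain attach to the two ends of the carbon-carbon double bond: C8-C4 and N6-C3 close in the same step, and these are the two new bonds. C8-N1 drops to a double bond. C4-C3 drops to a single bond. N6-N1 is drawn single on both sides. The formal charges of the chain are gone from the drawn product, where N6 is neutral and holds its methyl group, N1 and C3.

The product as drawn is bicyclic. A five-membered ring of N6, N1, C8, C4 and C3 shares the C4-C3 edge with the three-membered ring, which keeps its methylene carbon. C8 keeps the trifluoromethyl group. C3 and C4 are stereocentres in the product, each still bearing one hydrogen.

Energies are electronic, at B3LYP-D3(BJ)/def2-SVP; the barrier is counted from the complex of the two partners; each number in a solvent rests on single points at the gas-phase geometries and is set against the gas phase; 0.5 kcal/mol or less counts as about the same. The calculation finds a barrier of 3.2 kcal/mol in the gas phase. In acetonitrile the conductor-like model raises the barrier by 0.7 kcal/mol and SMD raises it by 1.1 kcal/mol. In toluene the conductor-like model raises the barrier by 0.4 kcal/mol and SMD raises it by 0.7 kcal/mol: the first counts as about the same as in the gas phase. Acetonitrile and toluene leave the barrier about where the other does, 0.3 kcal/mol apart, both in the conductor-like model. Charges are IAO charges. The labelled atoms are N6, N1 and C8 of the chain and C3 and C4 of the three-membered ring as drawn, and at them C8-C4 and N6-C3 form, C8-N1 drops to a double bond and C4-C3 drops to a single bond. The labelled atoms bear 0.12 e less charge, whatever its sign, at the transition state than at the reactant end of the path. Take 100 steps computed alike whose labelled atoms bear over 0.10 e less charge, signs aside, at the transition state: acetonitrile in the conductor-like model lowers the barrier in 31 of them, leaves it about the same in 36 and raises it in 33; this step is among the 33 with the higher barrier; in SMD acetonitrile raises this step's barrier.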